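The forecaster thought of a shift the moment it saw this reaction: `[H]/N=[CH:9]/[O:4]/[N:6]=[CH:7]\O>>[H]/N=[CH:9]/[N+:6]([O-:4])=[CH:7]/O`. It reasoned that C9 would hop from O4 across to N6.

Now read the drawing with me. What is bonded to what? On the left, C9 carries the imine nitrogen with its hydrogen and sits on O4. O4 is bonded to N6, and N6 is doubly bonded to C7, which bears the hydroxyl group. On the right, C9 sits on N6, N6 carries a formal positive charge, and O4 carries a formal negative charge as the oxide on N6. The drawing shows C7 and N6 doubly bonded on both sides. So the list of changes is short: C9-N6 forms and C9-O4 breaks, while O4 and N6 stay bonded to each other.

What did the forecaster make of that? It pictured C9 bridging O4 and N6 at the transition state, with one bond stretched and the other partly made. It reasoned that the lone pair on the imine nitrogen could push into C9 as the bond to oxygen lengthened, and that this would ease the cost. It expected the lone pair on N6 to capture C9. Even so, the forecaster judged a bridged transition state with both bonds partly made to be costly. The forecaster guessed a single figure for the barrier from that. The forecaster expected a nearly symmetric geometry with both bonds stretched beyond their normal values. It guessed a length for each. The forecaster reasoned that the bond broken and the bond made would be of comparable strength, and that the energy change would be moderate. It concluded that the transition state should lie centrally along the path.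

Now you can open the calculation. Energies are given in electronic energy at ωB97M-V/def2-TZVP//B3LYP-D3(BJ)/def2-SVP in the gas phase, unless something else is named, and a barrier is counted from the minimum at the reactant end of the path. How many stages does the path have? The path runs in one stage. The transition state on it carries a single imaginary frequency of 646i cm-1.

How high is the pass? The climb comes out as a barrier of 54.7 kcal/mol in electronic energy above the minimum at the reactant end of the path at ωB97M-V/def2-TZVP//B3LYP-D3(BJ)/def2-SVP in the gas phase. The blind forecast of 40.0 kcal/mol for the barrier in electronic energy above the minimum at the reactant end of the path at ωB97M-V/def2-TZVP//B3LYP-D3(BJ)/def2-SVP in the gas phase was 14.7 kcal/mol too low. And what separates the two ends? Between them stands a reaction energy in electronic energy between the minima at the two ends of the path at ωB97M-V/def2-TZVP//B3LYP-D3(BJ)/def2-SVP in the gas phase that comes to 11.5 kcal/mol.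

Take the oxygen side of the bridge next. The calculation starts with C9-O4 measuring 1.36 Å at the reactant end of the path. The optimised structure then has C9-O4 measuring 1.69 Å at the transition state. The forecast of 1.85 Å for C9-O4 was 0.16 Å too long.

What about the nitrogen side? The same structure shows C9-N6 measuring 1.60 Å. Regarding this distance, the forecast of 1.95 Å for C9-N6 was 0.35 Å too long. Follow the bond onward and you reach C9-N6 measuring 1.42 Å at the product end of the path.

Lengths are only one way of looking at a bond, so you need two further measures. For the rest of this case, by bond order is meant the Wiberg bond order in the IAO basis, by charge the IAO charge, at B3LYP-D3(BJ)/def2-SVP. Where does the charge sit? The three reacting atoms begin with N6 with a charge of -0.20 e at the reactant end of the path, C9 with a charge of 0.23 e and O4 with a charge of -0.26 e. Next stand N6 with a charge of -0.04 e at the transition state, C9 with a charge of 0.23 e and O4 with a charge of -0.43 e.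

Now look at the bonding itself. The optimised geometry holds a C9-N6 bond order of 0.62, a C9-O4 bond order of 0.47 and a C7-N6 bond order of 1.56. And what does the imaginary mode stretch? C9-N6 makes up 34% of the stretching of the two forming and breaking bonds in the imaginary mode, and C9-O4 makes up 66% of the stretching of the two forming and breaking bonds in the imaginary mode.

How far has each bond come? C9-N6 has covered 61% of the way to its product bond order at the transition state, and C9-O4 has covered 56% of the way to its product bond order. On average the two forming and breaking bonds stand at 59% of their change in bond order, and the calculation adds a synchronicity of 0.95 at the transition state. So what is the look of this transition state? The blind forecast that the transition state would be central holds: this is a central transition state.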